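Start with me at the reactant end of the path, before any bond has started to change. What lies there? Two small molecules, side by side, and the reaction they undergo reads `O=[C:9]=[CH2:6].FC=[C:8]=[O:1]>>O=[C:9]1[CH2:6]/[C:8](=C\F)[O:1]1`. The step drawn here, read from left to right, is a [2+2] cycloaddition of two ketenes to a 4-alkylidene beta-lactone (the diketene type).

Take the partners one at a time. The molecule `O=[C:9]=[CH2:6]` is the parent ketene, a chain of two carbons ending in oxygen. C6 is its methylene end, with two hydrogens on it, and C9 is the central carbon, double-bonded to C6 on one side and to an unlabelled oxygen on the other. The molecule `FC=[C:8]=[O:1]` is fluoroketene. C8 is its central carbon, double-bonded to O1 on one side and to an unlabelled carbon on the other, and that unlabelled carbon carries the fluorine and one hydrogen. What sits at the reacting atoms, then? C6 bears hydrogens, C9 bears its oxygen, and O1 is a terminal oxygen with nothing further on it. The fluorine stands on none of these atoms: it sits on the carbon next to C8.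

Which bonds have to change? Follow the labels across the arrow. C6, the methylene end of one partner, joins C8, the central carbon of the other: C6-C8 forms. O1 joins C9: C9-O1 forms. That makes two new bonds, linking the two molecules at two places. Each partner gives up one double bond for this: C6-C9 drops to a single bond, and C8-O1 drops to a single bond. No bond breaks outright, and each of these atoms stays attached to the neighbours it started with.

What stands at the product end? The product `O=[C:9]1[CH2:6]/[C:8](=C\F)[O:1]1` holds a four-membered ring, and you can walk round it: C9 to C6, C6 to C8, C8 to O1, O1 back to C9. C9 keeps its unlabelled oxygen and stands as the carbonyl carbon of the lactone. C6 is now a ring methylene between C8 and C9. C8 keeps its double bond to the unlabelled carbon, which lies outside the ring with its fluorine and its hydrogen. O1 is now the ring oxygen, single-bonded to both C8 and C9.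

How far a bond has come means the share that it has made of its change in Wiberg bond order between the path's two ends; energies are electronic, at B3LYP-D3(BJ)/def2-SVP, in the gas phase, counted from the complex of the two partners. 13.1 kcal/mol is the barrier, -34.4 kcal/mol the reaction energy. The saddle point in numbers: C6-C8 1.61 Å (bond order 0.76) and C9-O1 2.42 Å (bond order 0.16). 45%: so far, on the mean, the two forming bonds have come at the saddle point; over 251 steps of the class, computed alike, the median is 33%, and the middle eight tenths run from 26% to 44%: this step lies at the upper edge of that span, within a point of its end. Halved at the median of their reaction energies, -30.8 kcal/mol, these steps show a median of 28% at the saddle points of the more downhill half and of 39% in the other half: in this class the bonds have come less far at the saddle points of the more downhill steps; this step is of the more downhill half. From class to class: of the 87 classes computed alike, the third whose median reaction energies are the most downhill (-107.9 kcal/mol to -31.5 kcal/mol) has its classes' saddle points at a median of 27%, the middle third 39%, the third at the uphill end (-9.5 kcal/mol to +39.7 kcal/mol) 51%; this step's class, at -30.8 kcal/mol, is of the middle third; for related steps textbooks know this direction, the more downhill the earlier the saddle point, as the Hammond postulate. In 97 of every 100 steps of this step's class the bond that stands in C6-C8's place is further along at the saddle point than the one in C9-O1's, in 0 the other way round; in 3 the two are level or no call can be made; in this step C6-C8 is the further along. Within 11 points of the median of this step's class: there lie eight of ten or more of its steps, and so much a next step of the class has to allow for; less far the more downhill that next step is.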